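`F[C:6](=[CH2:1])[N-:2][N+:9]#[C:8]c1ccccc1`

Bonds to make and break, by label: C8-C1, N2-C6, C8-N9 and C6-C1, in `F[C:6](=[CH2:1])[N-:2][N+:9]#[C:8]c1ccccc1>>F[C:6]1=[N:2][N:9]=[C:8](c2ccccc2)[CH2:1]1`.

As drawn, from left to right, this step is a 1,5-electrocyclisation of an N-vinyl nitrile imine.

Same atoms on both sides, so this is one molecule reorganising, with no partner and nothing lost. Start with the reactant. It is an open chain of five heavy atoms in the order C1, C6, N2, N9, C8, with a phenyl group on C8. C1 is a terminal methylene carbon with two hydrogens, doubly bonded to C6. C6 carries the fluorine and is singly bonded to N2. N2 has the formal negative charge and bears no hydrogen. N9 has the formal positive charge, with a single bond to N2 and a triple bond to C8. Apart from N9, the only neighbour of C8 is the phenyl group.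

Now the changes. The two chain ends are the atoms that have to meet: C8-C1 forms, and it is the one new connection between atoms that were unconnected. Nothing is cut outright, no hydrogen moves, and the nitrogen-nitrogen link is single on both sides as drawn. The rest is bond order. C6-C1 drops to a single bond. N2-C6 rises to a double bond. C8-N9 goes from triple to double.

New in the product `F[C:6]1=[N:2][N:9]=[C:8](c2ccccc2)[CH2:1]1`: a five-membered ring of C1, C6, N2, N9 and C8, with its two nitrogens adjacent, and no formal charges. C1 is now a ring methylene carbon between C6, still bearing the fluorine, and C8, still bearing the phenyl group.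

Geometries from B3LYP-D3(BJ)/def2-SVP; on them electronic energies in the gas phase, barriers from the reactant at its lowest located minimum.

From B3LYP-D3(BJ)/def2-SVP to B3LYP-D3(BJ)/def2-TZVP this step's barrier goes from 18.4 kcal/mol to 17.4 kcal/mol: by -1.0 kcal/mol.

Of its class 100 steps are computed alike: for them that move has a median of -1.2 kcal/mol, and eight of ten lie between -1.5 kcal/mol and -0.8 kcal/mol: this step lies inside that span.

A next step of this class computed alike: its barrier at B3LYP-D3(BJ)/def2-SVP plus the class's median, give or take 0.4 kcal/mol, is what to expect at B3LYP-D3(BJ)/def2-TZVP: it held in eight of ten or more of these steps.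

This step's own sum, 17.2 kcal/mol, misses its barrier at B3LYP-D3(BJ)/def2-TZVP by 0.2 kcal/mol: within the allowance; with nothing added the two barriers lie 1.0 kcal/mol apart; this step is one of the 100 steps counted.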